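The bonds that have to change in `C[C@H]1[C@@H](Br)[C@@H:3]2[C:9](=O)[O:4][C@H:5]1[CH:8]=[CH:1]2>>O=[C:9]=[O:4].C[C@H]1[C@@H](Br)[CH:3]=[CH:1][CH:8]=[CH:5]1` are C3-C9 and C5-O4: both break, and none forms as drawn. In the reactant, C9 and O4 bridge C3 and C5, and the C1-C8 double bond bridges the same two carbons. The carbon ring of the reactant has six members and carries the bromine and the methyl group. C9 and O4 leave as `O=[C:9]=[O:4]`, and O4-C9 rises to a double bond. What stays behind is `C[C@@H]1[CH:5]=[CH:8][CH:1]=[CH:3][C@@H]1Br`: C3-C1 rises to a double bond, C8-C5 rises to a double bond, and C1-C8 drops to a single bond. As drawn, from left to right, this step is a retro-Diels-Alder loss of carbon dioxide from the bicyclic adduct of a 2-pyrone and an alkene.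

The saddle point and the minima on both sides come from optimisation at B3LYP-D3(BJ)/def2-SVP, and every other level we quote is a single point on those geometries. How high is the barrier at the geometry's own level? What does each other level give for these same structures, and how far does each value lie from the first?

Before we write anything on the board, we agree on one convention: unless the sentence names something else, read every energy as electronic energy at B3LYP-D3(BJ)/def2-SVP in the gas phase and every barrier as measured from the reactant at its lowest located minimum. We start with the geometry's own level, where the calculation gives a barrier of 31.6 kcal/mol in electronic energy above the reactant at its lowest located minimum at B3LYP-D3(BJ)/def2-SVP in the gas phase. Our next entry is a barrier of 31.6 kcal/mol in electronic energy above the reactant at its lowest located minimum at B3LYP/def2-SVP//B3LYP-D3(BJ)/def2-SVP in the gas phase. Turning to the basis sets, we write down a barrier of 30.5 kcal/mol in electronic energy above the reactant at its lowest located minimum at B3LYP-D3(BJ)/6-31G(d)//B3LYP-D3(BJ)/def2-SVP in the gas phase. Beside it goes a barrier of 28.8 kcal/mol in electronic energy above the reactant at its lowest located minimum at B3LYP-D3(BJ)/def2-TZVP//B3LYP-D3(BJ)/def2-SVP in the gas phase. Our final column holds a barrier of 35.2 kcal/mol in electronic energy above the reactant at its lowest located minimum at PBE0-D3(BJ)/def2-TZVP//B3LYP-D3(BJ)/def2-SVP in the gas phase.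

Now we take the two ends of the step, in the same order of levels. The calculation starts this row with a reaction energy of -7.7 kcal/mol in electronic energy between the separate, relaxed molecules of the two sides at B3LYP-D3(BJ)/def2-SVP in the gas phase. We then have a reaction energy of -13.8 kcal/mol in electronic energy between the separate, relaxed molecules of the two sides at B3LYP/def2-SVP//B3LYP-D3(BJ)/def2-SVP in the gas phase. The next entry is a reaction energy of -6.6 kcal/mol in electronic energy between the separate, relaxed molecules of the two sides at B3LYP-D3(BJ)/6-31G(d)//B3LYP-D3(BJ)/def2-SVP in the gas phase. After that we write a reaction energy of -14.2 kcal/mol in electronic energy between the separate, relaxed molecules of the two sides at B3LYP-D3(BJ)/def2-TZVP//B3LYP-D3(BJ)/def2-SVP in the gas phase. The row closes with a reaction energy of -4.6 kcal/mol in electronic energy between the separate, relaxed molecules of the two sides at PBE0-D3(BJ)/def2-TZVP//B3LYP-D3(BJ)/def2-SVP in the gas phase.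

We return to the barrier and set each level against the geometry's own, keeping the same order. Let us begin here: going from B3LYP-D3(BJ)/def2-SVP to B3LYP/def2-SVP//B3LYP-D3(BJ)/def2-SVP, in electronic energy in the gas phase, moves the barrier, counted from the reactant at its lowest located minimum, by 0.0 kcal/mol: the two values count as about the same. Next, going from B3LYP-D3(BJ)/def2-SVP to B3LYP-D3(BJ)/6-31G(d)//B3LYP-D3(BJ)/def2-SVP, in electronic energy in the gas phase, lowers the barrier, counted from the reactant at its lowest located minimum, by 1.1 kcal/mol. Then, going from B3LYP-D3(BJ)/def2-SVP to B3LYP-D3(BJ)/def2-TZVP//B3LYP-D3(BJ)/def2-SVP, in electronic energy in the gas phase, lowers the barrier, counted from the reactant at its lowest located minimum, by 2.8 kcal/mol. Finally, going from B3LYP-D3(BJ)/def2-SVP to PBE0-D3(BJ)/def2-TZVP//B3LYP-D3(BJ)/def2-SVP, in electronic energy in the gas phase, raises the barrier, counted from the reactant at its lowest located minimum, by 3.6 kcal/mol.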